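`CCC[C@@:1]1(C)[CH2:6][C:3](=O)[O:9]1>>CCC[C:1](C)=[CH2:6].O=[C:3]=[O:9]`

`C[C@@:1]1(c2cc(F)cc(F)c2)[CH2:6][C:3](=O)[O:9]1>>C[C:1](c1cc(F)cc(F)c1)=[CH2:6].O=[C:3]=[O:9]`

Taken from left to right as drawn, the one reaction is a loss of carbon dioxide from a beta-lactone ([2+2] cycloreversion to an alkene) and so is the other.

Both reactions share one frame: the left-hand side is a single molecule with a four-membered lactone ring, and the right-hand side is two molecules, an alkene and carbon dioxide. The ring atoms carry the same labels in the propyl member and in the 3,5-difluorophenyl member. C1 is bonded to C6 and O9, and C3, the carbonyl carbon, is bonded to C6 and O9; C6 is a methylene carbon. On the right-hand side, C1 and C6 stand in the alkene, and C3 and O9 stand in carbon dioxide. Two bonds break, C6-C3 and C1-O9. The right-hand side has two double bonds that the left-hand side lacks: C6-C1 rises to a double bond, and O9-C3 rises to a double bond. The one group that is changed stands on C1: a propyl group in the propyl member, a 3,5-difluorophenyl group in the 3,5-difluorophenyl member. On each side it sits directly on an atom whose bonds change. On the left-hand side that atom is the ring carbon C1, bonded to O9; on the right-hand side it is the alkene carbon C1, double-bonded to C6.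

Right-hand side less left-hand side, taken between the separate, relaxed molecules of the two sides: that is either member's reaction energy; lower means more negative or less positive, and a lower member is named only where the two differ by more than 1.0 kcal/mol; the same structures, those optimised in the gas phase, are used in both media; the reaction energies compared are electronic ones, from the single level B3LYP-D3(BJ)/def2-SVP. The propyl member has a reaction energy of -6.1 kcal/mol in the gas phase, the 3,5-difluorophenyl member one of -9.0 kcal/mol; the 3,5-difluorophenyl member's reaction energy is the lower of the two, by 2.9 kcal/mol. The reaction energies in a conductor-like polarizable continuum model of toluene are -4.3 kcal/mol (the propyl member) and -7.5 kcal/mol (the 3,5-difluorophenyl member); the 3,5-difluorophenyl member's reaction energy is the lower of the two, by 3.2 kcal/mol. The difference, the 3,5-difluorophenyl member's reaction energy less the propyl member's, is itself a reaction energy: that of a formal exchange, the 3,5-difluorophenyl member's reaction run forwards and the propyl member's run backwards. From the gas phase to the conductor-like model of toluene, +1.8 kcal/mol is the shift of the propyl member's reaction energy and +1.5 kcal/mol that of the 3,5-difluorophenyl member's; that takes the difference from -2.9 kcal/mol to -3.2 kcal/mol: a change of 0.3 kcal/mol. For 196 pairs from 106 reactions of the class, this change of medium shifts a reaction energy by 1.4 kcal/mol and the difference within a pair by 0.3 kcal/mol, median sizes; in eight pairs out of ten the difference changes by at most 0.5 kcal/mol; a lower member is named in the gas phase in 140 pairs; in the conductor-like model of toluene that member stays lower in 133, gives way in none, and the call is too close in 7; that count includes this pair. If the pair is a new one of this class, the difference in the gas phase is kept as the estimate in the conductor-like model of toluene, with 0.5 kcal/mol either way covering eight cases out of ten; of the 140 ranked pairs the ranking survives in 133; one reaction energy alone shifts by 1.4 kcal/mol in the median, at least double the 0.3 kcal/mol of a difference; the accuracy of the continuum model is not what these counts test. The rule, applied to this pair, misses by 0.3 kcal/mol, within the 0.5 kcal/mol allowed; the 3,5-difluorophenyl member stays the lower member, in the gas phase and in the conductor-like model of toluene.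

How often such an estimate holds was counted on some computed cases of the class; for further cases it may hold less often.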